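`C/[C:3]([N:6]=[N+:5]=[N-:8])=[N:1]\c1ccc([N+](=O)[O-])cc1`

I start at the one place that changes. It is the group on N1. Eight groups are tried there: 4-nitrophenyl, 4-chlorophenyl, 3,5-difluorophenyl, 4-fluorophenyl, tert-butyl, 4-methoxyphenyl, 4-bromophenyl and 4-cyanophenyl. Everything else stays put. Every member has a methyl group on C3, and every member has the same chain of three nitrogens on C3.

I draw one member and follow its atoms: `C/[C:3]([N:6]=[N+:5]=[N-:8])=[N:1]\c1ccc([N+](=O)[O-])cc1>>C[c:3]1[n:6][n:5][n:8][n:1]1-c1ccc([N+](=O)[O-])cc1`. In the reactant, N1 is double-bonded to C3. C3 also holds N6. Then the chain runs on through N5 to N8. N5 carries a positive formal charge and N8 a negative one. N8 is the free end of the chain. N1 is the nitrogen that can reach it. I commit to that: N1-N8 forms. Nothing leaves the molecule. The drawn product has a five-membered ring of four nitrogens and one carbon. As drawn, N1-C3 drops to a single bond. C3-N6 rises to a double bond, and N5-N6 drops to a single bond. The labels and the list of changing bonds are the same in all eight members.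

Now, what differs? The varied group sits directly on N1, at one end of the new bond. That is as close to the reacting atoms as a group can be. I sort the members by what is drawn. Seven have a benzene ring joined to N1 through a ring carbon. One, tert-butyl, has a carbon bearing three methyl groups on N1, and no ring at all. Among the seven, six carry one group on the ring carbon across from the one bonded to N1. Three of those six groups are halogens: 4-fluorophenyl, 4-chlorophenyl and 4-bromophenyl. The other three are the nitro, cyano and methoxy groups. The seventh, 3,5-difluorophenyl, has two fluorines, on either side of that far carbon.

Two questions are open. How high is the climb for each member? And which other quantity moves along with it?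

I need an energy scale now. What follows is electronic energy at ωB97M-V/def2-TZVP on geometries from B3LYP-D3(BJ)/def2-SVP in the gas phase wherever nothing else is named, with each barrier counted from the minimum at the reactant end of the path.

I take the member without a benzene ring and work from there. The calculation finds that the lowest barrier in electronic energy above the minimum at the reactant end of the path at ωB97M-V/def2-TZVP//B3LYP-D3(BJ)/def2-SVP in the gas phase in the series is 12.3 kcal/mol, for the tert-butyl member. Next I turn to the benzene rings, in pairs. I put the nitro ring beside the chlorine ring. Computed side by side, the barrier in electronic energy above the minimum at the reactant end of the path at ωB97M-V/def2-TZVP//B3LYP-D3(BJ)/def2-SVP in the gas phase for the 4-nitrophenyl member, 15.8 kcal/mol, and that for the 4-chlorophenyl member, 15.1 kcal/mol, are about the same. The two fluorine-bearing rings make the next pair. Here, the barrier in electronic energy above the minimum at the reactant end of the path at ωB97M-V/def2-TZVP//B3LYP-D3(BJ)/def2-SVP in the gas phase for the 3,5-difluorophenyl member, 15.7 kcal/mol, and that for the 4-fluorophenyl member, 14.8 kcal/mol, are about the same. The methoxy ring I take on its own, and I note a barrier of 14.4 kcal/mol in electronic energy above the minimum at the reactant end of the path at ωB97M-V/def2-TZVP//B3LYP-D3(BJ)/def2-SVP in the gas phase for the 4-methoxyphenyl member. Bromine and cyano remain. For this pair, the barrier in electronic energy above the minimum at the reactant end of the path at ωB97M-V/def2-TZVP//B3LYP-D3(BJ)/def2-SVP in the gas phase for the 4-bromophenyl member, 15.1 kcal/mol, and that for the 4-cyanophenyl member, 15.7 kcal/mol, are about the same. Over all eight I am left with a range of 3.5 kcal/mol between the lowest and the highest value of the barrier in electronic energy above the minimum at the reactant end of the path at ωB97M-V/def2-TZVP//B3LYP-D3(BJ)/def2-SVP in the gas phase in the series.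

The climb is in hand. I turn to the energy of the whole step. In the calculation, in rising order of the reaction energy in electronic energy between the minima at the two ends of the path at ωB97M-V/def2-TZVP//B3LYP-D3(BJ)/def2-SVP in the gas phase: the tert-butyl member, -24.5 kcal/mol; the 4-methoxyphenyl member, -19.5 kcal/mol; the 4-fluorophenyl member, -18.0 kcal/mol, and the 4-chlorophenyl member, -17.5 kcal/mol, and the 4-bromophenyl member, -17.3 kcal/mol, about the same; the 3,5-difluorophenyl member, -15.9 kcal/mol, and the 4-cyanophenyl member, -15.5 kcal/mol, and the 4-nitrophenyl member, -15.2 kcal/mol, about the same.

Does the reaction energy go along with the barrier here?

Among the eight members, in every pair that differs in both, the lower barrier in electronic energy above the minimum at the reactant end of the path at ωB97M-V/def2-TZVP//B3LYP-D3(BJ)/def2-SVP in the gas phase goes with the lower reaction energy between the minima at the two ends of the path.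

Next I ask where the transition state sits on the path. How far have the bonds come when the molecule gets there? Bond orders are Wiberg bond orders in the IAO basis, at B3LYP-D3(BJ)/def2-SVP. On that footing, the transition state is early in all eight members.

One length can be read for every member: the gap across which the new bond closes. I go through the members in the order I named them, beginning with the nitro ring. The optimised structures have N1-N8 measuring 2.13 Å at the transition state of the 4-nitrophenyl member, N1-N8 measuring 2.16 Å at the transition state of the 4-chlorophenyl member and N1-N8 measuring 2.15 Å at the transition state of the 3,5-difluorophenyl member. The next three have N1-N8 measuring 2.16 Å at the transition state of the 4-fluorophenyl member, N1-N8 measuring 2.22 Å at the transition state of the tert-butyl member and N1-N8 measuring 2.18 Å at the transition state of the 4-methoxyphenyl member. The remaining pair has N1-N8 measuring 2.16 Å at the transition state of the 4-bromophenyl member and N1-N8 measuring 2.14 Å at the transition state of the 4-cyanophenyl member.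

Does the N1-N8 distance at the transition state go along with the barrier here?

Among the eight members, in every pair that differs in both, the lower barrier in electronic energy above the minimum at the reactant end of the path at ωB97M-V/def2-TZVP//B3LYP-D3(BJ)/def2-SVP in the gas phase goes with the longer N1-N8 distance at the transition state; in one further pair the barrier differs though that distance does not.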